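`Fc1ccccc1[C:2]#[N+:6][S-:7].COC[C:8]#[CH:1]>>COC[c:8]1[s:7][n:6][c:2](-c2ccccc2F)[cH:1]1`

`Fc1ccccc1[C:2]#[N+:6][S-:7].CO[C:8]#[CH:1]>>CO[c:8]1[s:7][n:6][c:2](-c2ccccc2F)[cH:1]1`

Each of the two reactions drawn here, read from left to right, is a 1,3-dipolar cycloaddition of a nitrile sulfide to an alkyne.

What stays the same in both reactions is the nitrile sulfide: a benzene ring with a fluorine on one carbon and, on the carbon next to it, the chain C2, N6, S7. C2 is triple-bonded to N6, N6 carries the formal positive charge, and S7 carries the formal negative charge. The partner in both reactions is a terminal alkyne, with a hydrogen on C1 and a substituent on C8. Two bonds form in each reaction: C2-C1 and S7-C8. No bond breaks outright as drawn. The triple bonds C2-N6 and C1-C8 both end up as bonds inside the new ring. Each product holds a five-membered isothiazole ring. Going round it, the atoms are S7, N6, C2, C1 and C8. The fluorophenyl ring stays on C2, and the hydrogen stays on C1.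

The one change is the group on C8, an atom that takes on a new bond. In the methoxymethyl member that group is a methylene carrying a methoxy group: its carbon is attached to C8, and its oxygen sits one atom away. In the methoxy member the oxygen of the group is bonded straight to C8. Each product keeps its group on C8, right beside S7 in the ring: the methoxymethyl member gives the methoxymethyl isothiazole, and the methoxy member gives the methoxy isothiazole.

Both kinds of energy rest on the geometries computed at B3LYP-D3(BJ)/def2-SVP, and the harmonic frequencies are computed there too; either member's barrier starts from the separated molecules; the level B3LYP-D3(BJ)/def2-SVP and the gas phase apply to every barrier here; gaps of 1.0 kcal/mol or less are left uncalled; 298.15 K and 1 atm, ideal gas, are the conditions of the free energies; at the saddle point the two molecules move as one: of two molecules' translation and rotation only one molecule's is left, and the free energy counts that loss where the electronic energy does not.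

The methoxymethyl member's barrier stands at 5.5 kcal/mol and the methoxy member's at 8.1 kcal/mol in electronic energy; between the two lies a gap of 2.6 kcal/mol, the methoxymethyl member being the lower.

The barriers in free energy are 18.0 kcal/mol for the methoxymethyl member and 20.0 kcal/mol for the methoxy member, a gap of 2.0 kcal/mol with the methoxymethyl member as the lower.

With the change of the kind of energy the methoxymethyl member's barrier moves by +12.5 kcal/mol and the methoxy member's by +11.9 kcal/mol; with its sign, as the methoxy member's barrier less the methoxymethyl member's, the gap reads +2.6 kcal/mol and then +2.0 kcal/mol: a move of 0.6 kcal/mol.

Taking the counted pairs of the class together, 343 pairs of 273 reactions, a barrier's move has a median size of 11.8 kcal/mol, a gap's move one of 0.4 kcal/mol, and eight of ten gaps move by no more than 1.0 kcal/mol; counted over the 116 pairs whose gap is called in electronic energy: the same order in free energy in 84, the other order in none, too close to call in 32; this pair is among those counted.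

When a further pair of the class is taken up, the gap in electronic energy stands for the gap in free energy, give or take 1.0 kcal/mol in eight cases of ten; against a gap's 0.4 kcal/mol, a barrier's own median move is 11.8 kcal/mol: twice as much or more; how true the harmonic treatment is lies outside these numbers.

For this pair the gap's move is 0.6 kcal/mol: within the 1.0 kcal/mol that covers eight cases of ten; and the order stands: the lower barrier is the methoxymethyl member's in electronic energy and in free energy.

How often such an estimate holds was counted on some computed cases of the class; for further cases it may hold less often.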